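Student: What would somebody who sees only the drawn structures say about the saddle point of this methane loss, and how high does the calculation put it?

Tutor: The forecaster thought at once of the methyl group, which it pictured as a carbanion-like or radical-like fragment reaching across to the hydrogen on oxygen. Let me put the structures down before I go on with that reasoning. The reactant is `O[C@H]1[CH2:6][C@@H:9]([OH:5])[C@H:2]1[CH3:1]`, a four-membered ring that carries a methyl group and two hydroxyl groups. The products are methane, `[CH4:1]`, and an aldehyde on a three-membered ring, `O[C@H]1[CH2:6][C@H:2]1[CH:9]=[O:5]`. Reading the two sides against each other, C1-C2 breaks, O5-H5 breaks and C1-H5 forms, which gives methane. In the ring, C6-C9 breaks and C2-C6 forms, so four ring atoms become three. The reacting atoms form a ring of six at the transition state.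

Now the rest of the forecast. The forecaster reasoned that the carbon-carbon bond to the methyl group would break with no conjugative stabilisation. It reasoned that the hydrogen would have to go from oxygen to carbon through a cramped cyclic arrangement, and that the ring carbons would reorganise alongside. The barrier was therefore expected to be very high, above what a pericyclic shift would cost. For the hydrogen, the forecaster expected a place roughly between O5 and C1, somewhat closer to oxygen. With heavy-atom bonds partly broken and partly formed, the transition state should be central, in the forecaster's view.

Bond orders (Wiberg, IAO basis) and IAO charges are ours, at B3LYP-D3(BJ)/def2-SVP on the geometries of the data set of Grambow, Pattanaik and Green, as is any energy named at that level. The saddle point and the energies at B97-D3/def2-mSVP are that set's own: electronic energies in the gas phase, each side as the set optimised it, the molecules of a side together as one complex. The set checked that the motion of the imaginary mode fits the bonds that change, and it reports no path followed down from the saddle point.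

Look at the hydrogen at the saddle point. The calculation gives O5-H5 at 1.42 Å at the transition state and C1-H5 at 1.26 Å. For reference, it gives O5-H5 at 0.98 Å in the reactant, and C1-H5 at 1.10 Å in the products' complex. The methyl carbon itself shows C1-C2 at 2.22 Å at the transition state, against C1-C2 at 1.53 Å in the reactant. On how far these bonds have come: O5-H5 has made 66% of its change in bond order at the transition state, and C1-H5 has made 60% of its change in bond order. For the methyl bond, C1-C2 has made 65% of its change in bond order.

The ring contraction is the other part of the picture. The calculation gives C6-C9 at 1.72 Å and C2-C6 at 1.96 Å. In shares, C6-C9 has made 27% of its change in bond order, and C2-C6 has made 24% of its change in bond order. Setting the methyl bond beside the ring bonds: at the transition state, C6-C9 is less advanced than C1-C2, and at the transition state, C2-C6 is less advanced than C1-C2. Over all five, on average the several forming and breaking bonds stand at 49% of their change in bond order at the transition state, and the calculation gives a synchronicity of 0.76 at the transition state. The charges give -0.38 e on C1 in the reactant and -0.55 e on C1 at the transition state.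

Then the energies. The calculation gives a barrier of 87.7 kcal/mol above the reactant. For the whole step it gives a reaction energy of -4.4 kcal/mol. The way back has a 92.1 kcal/mol reverse barrier above the products' complex.

Now the verdicts, item by item. On the height: the blind forecast of 85.0 kcal/mol for the barrier lies 2.7 kcal/mol under the calculated value. On the bond that breaks at oxygen: the blind forecast of 1.25 Å for O5-H5 at the transition state is 0.17 Å shorter than the calculated value. On the new bond to the methyl carbon: the forecast of 1.45 Å for C1-H5 is 0.19 Å longer than the calculated value. On the place of the saddle point between the two sides: the blind forecast that the transition state would be central holds: the transition state is central.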